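`c1ccc2c3c(ccc2c1)[C:1](=[O:4])CC1(CCNCC1)O3.[RuH:6]<-1<-2<-3<-4<-56(<-[cH]7[c]1(C)[cH]5[c]2([cH]4[c]37C)C)<-[NH2:3]CC[N]6S(c1ccc(cc1)C)(=O)=O`

Next to Ru6 sit the hydride H6, the amine nitrogen N3 with its hydrogen H3, a sulfonamide nitrogen and an aromatic ring held side-on, while the partner is a ketone with its carbonyl C1-O4 on a ring that is fused to naphthalene, carries a ring oxygen and joins a piperidine through a spiro carbon: `c1ccc2c3c(ccc2c1)[C:1](=[O:4])CC1(CCNCC1)O3.[RuH:6]<-1<-2<-3<-4<-56(<-[cH]7[c]1(C)[cH]5[c]2([cH]4[c]37C)C)<-[NH2:3]CC[N]6S(c1ccc(cc1)C)(=O)=O>>c1ccc2c3c(ccc2c1)[C@@H:1]([OH:4])CC1(CCNCC1)O3.[Ru:6]<-1<-2<-3<-4<-56(<-[c]7([cH]1[c]5(C)[cH]2[c]3([cH]47)C)C)[NH:3]CC[N]6S(=O)(c1ccc(cc1)C)=O`. Both energies and geometries are those of OrbMol v2, which is a neural network potential. Arrows mark ligand atoms that lend electrons to the metal, and neighbouring carbons with arrows are held side-on as one unit. The ligands on Ru6 at the start include mesitylene and a tosylated ethylenediamine. An ethylene bridge ties N3 to the sulfonamide nitrogen, and together these atoms form a chelate ring on the metal. What happens here is the reduction of a carbonyl group by a ruthenium hydride and the amine bound beside it. By the drawing, C1-H6 and O4-H3 form while Ru6-H6 and N3-H3 break. At the finish C1 is a drawn stereocentre, and the metal fragment carries an amido nitrogen, while the ring ligand and the chelate stay on Ru6.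

The drawing leaves several matters open. Do the partners stay in one assembly at both ends? At the start and at the end the two molecules make up a single complex. How does the ketone sit against the metal fragment? In the arrangement computed, the aromatic ring on C1 faces the ring ligand of Ru6. Do H6 and H3 travel in one stretch of the path, or does H6 go ahead? The path runs through to the alcohol, and it is less sure that no ion pair, with the hydride alone moved, lies on the way behind a saddle point of its own.

What can be said of the shape at the three points? No bond lengths are given for the start and the end, as too few were checked. How far has H6 gone at the top? At the top C1-H6 is 1.22 Å, and Ru6-H6 is 1.92 Å at the top. And H3? At the top O4-H3 reads 1.34 Å, and N3-H3 is 1.17 Å at the top. The hydride still bridges metal and carbon at the transition state, nearer to carbon, while the proton is on the move. How straight are the paths of H6 and H3? The angle Ru6-H6-C1 is 155° at the top, and the angle N3-H3-O4 measures 167° at the top. What of the carbonyl and the metal-nitrogen link? At the top O4-C1 comes to 1.33 Å, and at the top Ru6-N3 reads 2.09 Å.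

What does the step cost, and where does it end? OrbMol v2 aims to copy ωB97M-V/def2-TZVPD; a small network taught at that level on similar steps corrected its electronic energies. Zero-point energy is not part of the electronic energies, while a hydrogen moves in this step. Counting starts at the starting minimum, with gas-phase electronic energy. The path passes over a 23.8 kcal/mol barrier. The start is one located arrangement of the partners, in one conformer, which need not be the lowest. The step ends 13.3 kcal/mol above its start, and the finish faces a return barrier of 10.5 kcal/mol. The remaining steps of the cycle were not calculated.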